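`N#C[C:2]([CH:5]=[CH2:4])=[CH2:1].CCOC(=O)[C:6]#[CH:3]`

C4-C3 and C1-C6 have to be made in `N#C[C:2]([CH:5]=[CH2:4])=[CH2:1].CCOC(=O)[C:6]#[CH:3]>>CCOC(=O)[C:6]1=[CH:3][CH2:4][CH:5]=[C:2](C#N)[CH2:1]1`: how high is the barrier of this step, and what does it say for a next step of its class? The step drawn here, read from left to right, is a Diels-Alder reaction with an alkyne as the dienophile. Turning an acyl group about its bond to the alkyne carbon can give more than one saddle point, and only one of them is given here, so its barrier is not shown to be the lowest; in a check of twelve reactions of ester and ketone alkynes (b3lyp-d3bj with def2-svp, three starts each, one group turned) two or three were found, the next about as high as the lowest on ten.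

The diene is a butadiene chain running C1, C2, C5, C4. Its two ends, C1 and C4, are methylene carbons, C5 bears one hydrogen, and the cyano group stands on C2. The alkyne is ethyl propiolate: C3 is its terminal carbon and bears one hydrogen, and C6 bears the ethyl ester group. The new bonds C4-C3 and C1-C6 are carbon-carbon single bonds. No pair of bonded atoms comes apart. C4-C5 drops to a single bond, and C2-C1 drops to a single bond. C5-C2 rises to a double bond. C3-C6, a triple bond in the alkyne, is a double bond in the product. New in the product is a six-membered carbon ring, in which C1 and C4 are methylene carbons, C3 and C5 each bear one hydrogen, C2 bears the cyano group and C6 bears the ester group.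

Both barriers are electronic energies in the gas phase, counted from the separated molecules, on geometries from B3LYP-D3(BJ)/def2-SVP. 11.5 kcal/mol at B3LYP-D3(BJ)/def2-SVP, 14.3 kcal/mol at B3LYP-D3(BJ)/def2-TZVP: this step's barrier moves by +2.8 kcal/mol between the two. Over 377 steps of the class, computed alike, that change has a median of +2.9 kcal/mol; its middle eight tenths run from +2.1 kcal/mol to +4.0 kcal/mol: this step lies inside that span. What carries over to a next step computed alike is the barrier at B3LYP-D3(BJ)/def2-SVP plus the class's median, with an allowance of 1.1 kcal/mol, as an estimate of the barrier at B3LYP-D3(BJ)/def2-TZVP: eight of ten or more of the steps counted came within the allowance. By themselves this step's two barriers differ by 2.8 kcal/mol; the sum with the median, 14.4 kcal/mol, is 0.1 kcal/mol off, within the allowance. None of the 377 steps counted is this step.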